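`CO[C:3](=[O:2])[N-:4][N+:6]#[C:1]c1ccccn1`

Your bonds for today are C1-O2, C3-O2, N4-C3 and C1-N6, and you can find each of them in this reaction: `CO[C:3](=[O:2])[N-:4][N+:6]#[C:1]c1ccccn1>>CO[c:3]1[o:2][c:1](-c2ccccn2)[n:6][n:4]1`. The step drawn here, read from left to right, is a ring closure of an N-acyl nitrile imine to a 1,3,4-oxadiazole. The ring closes through the carbonyl oxygen of the alkoxycarbonyl group on nitrogen, not through that group's alkoxy oxygen. What is the reactant? It is an open chain with a formal negative charge on N4 and a formal positive charge on N6. N4 is bonded to N6, and N6 is triply bonded to C1. At one end of the chain, C3 is bonded to N4, carries a methoxy group and is double-bonded to O2. At the other end, C1 carries a pyridine ring, attached through the ring carbon next to the pyridine nitrogen. What is the product? It is a neutral five-membered ring built from O2, C1, N6, N4 and C3. Which bond is new? C1-O2 forms and closes that ring. Which bond breaks? In the drawing, none does. Write the product ring with localised double bonds, and you see the rest: C3-O2 drops to a single bond, N4-C3 rises to a double bond, and C1-N6 goes from a triple to a double bond. The barriers told here are electronic energies, all at B3LYP-D3(BJ)/def2-SVP; no structure was relaxed in a solvent model: each such model acts on the gas-phase geometries as they are; barriers are heights above the reactant at its lowest located minimum. This step's barrier stands at 11.6 kcal/mol in the gas phase and at 13.7 kcal/mol in a conductor-like polarizable continuum model of acetonitrile, a shift of +2.1 kcal/mol with the change of medium. Across the 134 steps counted in this class, this change of medium moves the barrier by +1.5 kcal/mol in the median; +0.6 kcal/mol to +1.9 kcal/mol covers eight of ten steps; this step, itself counted, lies above that span. Should a further step of the class come up, the barrier in the conductor-like model of acetonitrile is estimated as the one in the gas phase plus 1.5 kcal/mol; that estimate has a margin of 0.9 kcal/mol, the span's greatest distance from the median; the margin speaks of the shift alone and leaves open whether the continuum model is right; with 0.9 kcal/mol of margin on 1.5 kcal/mol, eight cases of ten share the sign of the shift, while its size runs from +0.6 kcal/mol to +1.9 kcal/mol. Taking this step as the case, 11.6 kcal/mol plus 1.5 kcal/mol is 13.1 kcal/mol, while the conductor-like model of acetonitrile gives 13.7 kcal/mol, and that leaves 0.6 kcal/mol, inside the margin; with nothing added the gap would be 2.1 kcal/mol; the margin goes by the span's longer side, so a step past the end that lies nearer the median may still be inside it.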